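In this case a forecaster had the structures, the bonds that change, the level, the medium and the question asked, and it had no number of the calculation. Every length, charge and energy of the step lay beyond its view. The reaction as drawn is `CC(C)c1cccc[n:1]1.C#C[CH2:5][Br:3]>>C#C[CH2:5][n+:1]1ccccc1C(C)C.[Br-:3]`. As drawn, from left to right, this step is a Menshutkin-type alkylation of an azine at nitrogen by an alkyl halide. Partner A is `CC(C)c1cccc[n:1]1`, which bears N1, and partner B is `C#C[CH2:5][Br:3]`, which bears Br3 and C5.

Partner A is a six-membered ring with N1 as its one nitrogen, and an isopropyl group stands on the ring carbon next to N1. Partner B is a chain of three carbons: Br3 sits on the methylene carbon C5, and C5 carries the alkyne. On the right-hand side N1-C5 is a new bond and C5-Br3 is lost. There N1 bears a formal positive charge beside the bromide anion, while the alkyne and the isopropyl group stand as they did. The drawing leaves three things open: the height of the climb, the lengths of the two bonds at the transition state, and the look of that transition state.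

The forecaster reasoned that a primary carbon would offer open access at C5. It thought the neighbouring alkyne would help the displacement as well. It expected the isopropyl group next to N1 to impede the approach to nitrogen. The forecaster concluded that this penalty would outweigh the help from partner B. It expected a barrier above that of a pyridine without the group. The forecaster assumed that the polar medium would assist a step that makes an ion pair from neutral molecules.

For the geometry, the forecaster argued that charge separation would be costly. It reasoned that bromine would have to depart appreciably before the products were reached. It expected a clearly stretched carbon-bromine bond at the transition state. It also expected the nitrogen-carbon bond to stay fairly long because the approach to N1 would be impeded. The forecaster pictured that new bond as already well made. It concluded that the transition state would be central.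

The calculation supplies the numbers for each of these questions, and the shape of the path comes ahead of them. The path runs in one stage. Along the computed path the bond to bromine shows a C5-Br3 distance of 2.00 Å at the reactant end of the path and a C5-Br3 distance of 2.49 Å at the transition state. The forecast of 2.45 Å for C5-Br3 came out 0.04 Å too short, which counts as a hit. The new bond to nitrogen has an N1-C5 distance of 1.49 Å at the product end of the path and an N1-C5 distance of 2.24 Å at the transition state. The forecast of 2.05 Å for N1-C5 came out 0.19 Å too short.

Lengths alone leave the look of the structure open, and the electron count comes in here. For that count, the charges are IAO charges and the bond orders are of Wiberg's kind, in the IAO basis, at B3LYP-D3(BJ)/ma-def2-SVP (with p functions on hydrogen). The optimised structure carries a bond order of 0.28 for N1-C5 at the transition state and a bond order of 0.47 for C5-Br3. N1-C5 has made 29% of its change in bond order, and C5-Br3 has made 51% of its change in bond order. The two forming and breaking bonds have made 40% of their change in bond order on average. The calculation also assigns a synchronicity of 0.72 at the transition state. The blind forecast that the transition state would be central does not hold: the saddle point is early.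

The three atoms of the reaction centre carry -0.33 e on N1 at the reactant end of the path, -0.27 e on C5 and -0.10 e on Br3. Beside these stand -0.20 e on N1 at the transition state, -0.12 e on C5 and -0.58 e on Br3. Counted by molecule, partner A has given up 0.27 e of charge at the transition state, and partner B has taken up 0.27 e of charge at the transition state.

The energies remain. For these, unless something else is named, an energy here is an electronic energy at B3LYP-D3(BJ)/def2-TZVP on geometries from B3LYP-D3(BJ)/ma-def2-SVP (with p functions on hydrogen) in a conductor-like polarizable continuum model of acetonitrile, and a barrier is counted from the separated molecules; the geometries were optimised in that medium too. Partner A has the HOMO of partner A at -7.2 eV at B3LYP-D3(BJ)/ma-def2-SVP (with p functions on hydrogen) and the LUMO of partner A at -1.0 eV at B3LYP-D3(BJ)/ma-def2-SVP (with p functions on hydrogen). Partner B has the HOMO of partner B at -7.8 eV at B3LYP-D3(BJ)/ma-def2-SVP (with p functions on hydrogen) and the LUMO of partner B at -1.5 eV at B3LYP-D3(BJ)/ma-def2-SVP (with p functions on hydrogen). Across the two partners, the gap from the HOMO of partner A to the LUMO of partner B at B3LYP-D3(BJ)/ma-def2-SVP (with p functions on hydrogen), 5.7 eV, is smaller than the gap from the HOMO of partner B to the LUMO of partner A at B3LYP-D3(BJ)/ma-def2-SVP (with p functions on hydrogen), 6.8 eV.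

The climb can then be taken apart by partner. The electronic distortion energy of partner A at B3LYP-D3(BJ)/ma-def2-SVP (with p functions on hydrogen) in a conductor-like polarizable continuum model of acetonitrile, 0.5 kcal/mol, is smaller than that of partner B, 17.0 kcal/mol. The 0.5 kcal/mol of electronic energy to distort partner A, the 17.0 kcal/mol of electronic energy to distort partner B and the electronic interaction energy of -9.2 kcal/mol between them add up to the barrier of 8.3 kcal/mol in electronic energy above the separated molecules at B3LYP-D3(BJ)/ma-def2-SVP (with p functions on hydrogen) in a conductor-like polarizable continuum model of acetonitrile. For the step as a whole, the calculation has a reaction energy in electronic energy between the separate, relaxed molecules of the two sides at B3LYP-D3(BJ)/def2-TZVP//B3LYP-D3(BJ)/ma-def2-SVP (with p functions on hydrogen) in a conductor-like polarizable continuum model of acetonitrile that comes to -16.0 kcal/mol. The climb itself stands as a barrier in electronic energy above the separated molecules at B3LYP-D3(BJ)/def2-TZVP//B3LYP-D3(BJ)/ma-def2-SVP (with p functions on hydrogen) in a conductor-like polarizable continuum model of acetonitrile that comes to 9.6 kcal/mol. The blind forecast of 22.0 kcal/mol for the barrier in electronic energy above the separated molecules at B3LYP-D3(BJ)/def2-TZVP//B3LYP-D3(BJ)/ma-def2-SVP (with p functions on hydrogen) in a conductor-like polarizable continuum model of acetonitrile came out 12.4 kcal/mol too high.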